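Student: What has to happen to the bonds in `O=[N+]([O-])c1ccc([N:2]=[N+:9]=[N-:5])cc1.CS(=O)(=O)[C:7]#[N:4]>>CS(=O)(=O)[c:7]1[n:2](-c2ccc([N+](=O)[O-])cc2)[n:9][n:5][n:4]1`, and what barrier comes with it?

Tutor: Two bonds have to be made, N2-C7 and N5-N4, and the drawing breaks none. N2-C7 joins one end of the azide chain to the carbon of the cyano group, and N5-N4 joins the other end of that chain to the cyano nitrogen. The step drawn here, read from left to right, is a 1,3-dipolar cycloaddition of an organic azide to a cyano group.

Take the two molecules one at a time. The azide is a benzene ring with two groups opposite each other, a nitro group on one side and the azide chain on the other. That chain runs N2, N9, N5: N2 is attached to a ring carbon, the middle atom N9 carries a formal positive charge, and the end atom N5 carries a formal negative charge. The other molecule is methanesulfonyl cyanide. Its C7 is triply bonded to N4 and singly bonded to the sulfur of a sulfonyl group, and that sulfur also holds two oxygens and a methyl group. N4 has no other bond.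

What is new in the product is a five-membered tetrazole ring of four nitrogens and one carbon, closed through N2-C7 and N5-N4. In it C7 bears the sulfonyl group, N2 bears the nitrophenyl ring, and N9, N5 and N4 bear no substituent. C7-N4, drawn triple in the cyano group, and N9-N5, drawn double in the azide chain, are now bonds of the ring.

The geometries come from B3LYP-D3(BJ)/def2-SVP; the barriers, electronic energies in the gas phase, count from the separated molecules. 10.2 kcal/mol at B3LYP-D3(BJ)/def2-SVP, 16.6 kcal/mol at B3LYP-D3(BJ)/def2-TZVP: this step's barrier moves by +6.4 kcal/mol between the two. Of its class 31 steps are computed alike: for them that move has a median of +5.4 kcal/mol, and eight of ten lie between +4.5 kcal/mol and +7.5 kcal/mol: this step lies inside that span. The class's median added to the barrier at B3LYP-D3(BJ)/def2-SVP estimates the barrier at B3LYP-D3(BJ)/def2-TZVP for a next step computed alike, 2.1 kcal/mol being the allowance: the sum lay that near in eight of ten or more of the steps counted. With nothing added this step's barriers at B3LYP-D3(BJ)/def2-SVP and at B3LYP-D3(BJ)/def2-TZVP lie 6.4 kcal/mol apart; counting the median in, the sum is 15.6 kcal/mol, the distance 1.0 kcal/mol: within the allowance. The 31 steps counted include this step.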